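`CC[C:5]1=[CH:9][S:4][C:1](C)(C)[CH:7]=[CH:8]1>>CC/[C:5]([CH:9]=[S:4])=[CH:8]/[CH:7]=[C:1](C)C`

`C[C:1]1(C)[CH:7]=[CH:8][C:5](c2cccc([N+](=O)[O-])c2)=[CH:9][S:4]1>>C[C:1](C)=[CH:7]/[CH:8]=[C:5](/c1cccc([N+](=O)[O-])c1)[CH:9]=[S:4]`

One class holds both reactions shown: taken from left to right as drawn, either one is a six-electron ring opening of a 2H-thiopyran, in which the bond from sulfur to the saturated ring carbon breaks, to an open-chain thiocarbonyl compound with a cis middle double bond.

Same in both members: the left-hand side has a six-membered ring holding one sulfur atom and two double bonds, and on the right-hand side that ring is gone, leaving an open chain with three double bonds. Reading the left-hand side around the ring: S4 is bonded to C1 and to C9; C1 is the saturated carbon and carries two methyl groups; C7-C8 and C5-C9 are the double bonds; C1-C7 and C8-C5 are single. On the right-hand side the chain runs from C1, with its two methyl groups, through C7, C8, C5 and C9, and ends at S4, now a thiocarbonyl sulfur on C9.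

The bond changes are common to both members. S4-C1 breaks. That is the one bond lost outright; every other change is on a bond present on both sides. S4-C9 rises to a double bond, C1-C7 rises to a double bond, and C8-C5 rises to a double bond. C7-C8 drops to a single bond, and C5-C9 drops to a single bond.

The one changed group is the substituent on C5: an ethyl group in the ethyl member, a 3-nitrophenyl group in the 3-nitrophenyl member. Its nitro group stands at the meta position of the aryl ring, and that ring hangs on C5 by a single bond. C5 is itself an atom whose bonds change, so the group sits on such an atom on both sides: on the left on a ring carbon between C8 and C9, on the right on a chain carbon between C8 and C9, with S4 attached to C9.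

Neither kind of energy has structures of its own: structures and harmonic frequencies are those of B3LYP-D3(BJ)/def2-SVP; lower means more negative or less positive, and a lower member is named only where the two differ by more than 1.0 kcal/mol; what is compared throughout is the reaction energy at B3LYP-D3(BJ)/def2-SVP in the gas phase; right-hand side less left-hand side, taken between the reactant and the product, each at its lowest located minimum: that is either member's reaction energy; free energy is meant at 298.15 K, with each molecule as an ideal gas at 1 atm.

The ethyl member has a reaction energy of 10.5 kcal/mol in electronic energy, the 3-nitrophenyl member one of 12.9 kcal/mol: a difference of 2.4 kcal/mol, and the ethyl member lies lower.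

In free energy the ethyl member shows a reaction energy of 7.7 kcal/mol, the 3-nitrophenyl member one of 9.8 kcal/mol: the ethyl member is lower in reaction energy by 2.1 kcal/mol.

The 3-nitrophenyl member's reaction energy less the ethyl member's equals the energy of an exchange on paper, in which the 3-nitrophenyl member's reaction runs forwards and the ethyl member's backwards.

From electronic energy to free energy, -2.8 kcal/mol is the shift of the ethyl member's reaction energy and -3.1 kcal/mol that of the 3-nitrophenyl member's; the difference reads +2.4 kcal/mol in electronic energy and +2.1 kcal/mol in free energy and so changes by 0.3 kcal/mol.

From 205 reactions of this class 222 pairs were formed and counted: the median shift of a reaction energy is 2.8 kcal/mol in size, the median change of a difference 0.3 kcal/mol; eight in ten differences change by 0.6 kcal/mol or less; ranking is possible in electronic energy for 181 pairs: in free energy the ranking comes out the same in 171, opposite in none, too close to call in 10; this pair was itself counted.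

On a further pair from this class, no correction is applied: the difference in electronic energy is taken over in free energy, and eight times out of ten that misses by 0.6 kcal/mol or less; of the 181 ranked pairs the ranking survives in 171; the 0.3 kcal/mol of a difference compares with 2.8 kcal/mol for a reaction energy on its own: at least double; the 0.6 kcal/mol reflects how the differences scatter, not how accurate the harmonic treatment is.

The rule, applied to this pair, misses by 0.3 kcal/mol, within the 0.6 kcal/mol allowed; and the ethyl member keeps the lower reaction energy from electronic energy to free energy.

How often such an estimate holds was counted on some computed cases of the class; for further cases it may hold less often.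

B3LYP-D3(BJ)/def2-SVP puts the electronic reaction energies too low: on the same geometries ωB97M-V/def2-TZVP gives +17.5 kcal/mol for the ethyl member and +19.1 kcal/mol for the 3-nitrophenyl member.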